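`[H]/N=[CH:1]/[NH:9][C:5](=C)[OH:3]`

Two carbons flank N9 in the step `[H]/N=[CH:1]/[NH:9][C:5](=C)[OH:3]>>[H]/N=[CH:1]/[OH:3].C=[C:5]=[NH:9]`. On one side stands C1, which carries one hydrogen and a double bond to an imine nitrogen that has its own hydrogen; on the other stands C5, which carries the hydroxyl group with O3 and a double bond to a terminal methylene carbon. N9 bears one hydrogen and links the two. The reactant `[H]/N=[CH:1]/[NH:9][C:5](=C)[OH:3]` is an open chain: a formamidine unit through C1 and an enol unit at C5. The steps of its class are taken from two public data sets and computed anew: those in which the same pattern of bonds between the same elements forms, breaks and changes in order.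

O3 is the atom that changes partners. C1-O3 forms and C5-O3 breaks, so the hydroxyl group passes from C5 to C1 with its hydrogen still on O3. N9-C1 breaks, which separates the molecule into two fragments. N9-C5 rises to a double bond. At the saddle point, C1, O3, C5 and N9 form a ring of four atoms. None of the bonds to the imine nitrogen or to the methylene carbon forms or breaks. What is new in the fragment `[H]/N=[CH:1]/[OH:3]` is the hydroxyl group on C1, beside the imine double bond, which makes it an imidic acid. The fragment `C=[C:5]=[NH:9]` is a ketenimine: C5 bears two double bonds, one to the methylene carbon and one to N9, and N9 keeps its hydrogen.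

The geometries come from B3LYP-D3(BJ)/def2-SVP; the barriers, electronic energies in the gas phase, count from the minimum at the reactant end of the path. 85.1 kcal/mol at M06-2X/def2-TZVP, 83.7 kcal/mol at ωB97M-V/def2-TZVP: this step's barrier moves by -1.4 kcal/mol between the two. Eight of ten of the 143 steps of its class computed alike show a move between -3.8 kcal/mol and -2.0 kcal/mol, with a median of -3.2 kcal/mol: this step lies over the upper end of that span. For a next step of this class computed alike: add the class's median to the barrier at M06-2X/def2-TZVP and allow for 1.2 kcal/mol: in eight of ten or more of these steps the sum lay that near the barrier at ωB97M-V/def2-TZVP. This step's own sum, 81.9 kcal/mol, misses its barrier at ωB97M-V/def2-TZVP by 1.8 kcal/mol: more than the allowance; taken as it is, the barrier at M06-2X/def2-TZVP misses that at ωB97M-V/def2-TZVP by 1.4 kcal/mol; this step is itself among the 143 steps counted.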